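`CC(C)(C)/[CH:4]=[C:1](\Cl)C(=[OH+])[CH:8]=[CH2:2]`

C2-C4, C2-C8 and C1-C4 are the three bonds between labelled atoms that change in the reaction as drawn, `CC(C)(C)/[CH:4]=[C:1](\Cl)C(=[OH+])[CH:8]=[CH2:2]>>CC(C)(C)[C@@H:4]1[CH2:2][CH+:8]C(O)=[C:1]1Cl`. As drawn, from left to right, this step is a Nazarov cyclisation.

The reactant, `[CH2:2]=[CH:8]C(=[OH+])/[C:1](Cl)=[CH:4]/C(C)(C)C`, is an open-chain cation. At its centre stands a carbonyl carbon that carries no label, and the oxygen on that carbon bears a proton and the formal positive charge. Two alkene arms leave the carbonyl carbon. One is a vinyl group, with C8 attached to the carbonyl carbon and C2 as its terminal methylene. The other is substituted: C1 is attached to the carbonyl carbon and bears a chlorine atom, while C4, joined to C1 by the double bond, bears one hydrogen and a tert-butyl group. The chain thus runs C2, C8, the carbonyl carbon, C1, C4. Its two ends are unlike, for C2 carries two hydrogens and nothing else, and C4 carries the tert-butyl group.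

Of the three bonds, one is new: C2-C4 forms, between those two chain ends. The other two are drawn double in the reactant and single in the product: C2-C8 drops to a single bond, and C1-C4 drops to a single bond. No atom or group leaves either end, and nothing is cut from the chain.

The product, `CC(C)(C)[C@@H:4]1[CH2:2][CH+:8]C(O)=[C:1]1Cl`, holds a ring of five carbon atoms. Going round it, one meets C4, C2, C8, the former carbonyl carbon and C1. C4 keeps its hydrogen and its tert-butyl group and is drawn as a stereocentre of defined configuration. C2 is now a ring methylene. C1 keeps its chlorine atom and is drawn doubly bonded to the former carbonyl carbon, which now carries a hydroxyl group. The carbon-oxygen link is drawn double on the left of the arrow and single on the right. The formal positive charge, drawn on oxygen in the reactant, is drawn on C8 in the product, and C8 bears one hydrogen and stands next to the hydroxyl-bearing carbon.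

At B3LYP-D3(BJ)/def2-SVP in the gas phase: electronic energies, counted from the minimum at the reactant end of the path; a bond's progress is the share made of its change in Wiberg bond order between the path's two ends. 15.1 kcal/mol up to the saddle point, -6.8 kcal/mol from end to end of the path. The saddle point has C2-C4 at 2.13 Å (bond order 0.42). At the saddle point the forming bond has come 41% of its way; its class, 48 steps computed alike, has a median of 43%, with eight of ten from 32% to 51%: this step lies inside that span. These steps split at their median reaction energy, -4.2 kcal/mol: the half with the lower reaction energies has its saddle points at a median of 36%, the other half at 48%: in this class the bonds have come less far at the saddle points of the steps with the lower reaction energies; this step is of the half with the lower reaction energies. Three classes, computed alike and ordered by their median reaction energies, each with that median and, behind it, the median of how far the bonds have come at its saddle points: a 1,3-dipolar cycloaddition of a nitrile imine to an alkene, 279 steps: -56.1 kcal/mol, 23%; a ring closure of an alpha-diazoimine to a 1,2,3-triazole, 69 steps: -21.5 kcal/mol, 20%; this step's class, 48 steps: -4.2 kcal/mol, 43%. A next step of this step's class has 11 points to allow for around the class's median: eight of ten or more of its steps keep within that; less far the lower that next step's reaction energy.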